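Start with the five-membered ring of `O=C1CC[N+:6](=[CH2:2])[N-:3]1`. N3 carries the negative formal charge and sits directly beside the carbonyl carbon. N6 carries the positive charge and is joined to N3, and two ring methylene groups link N6 back to the carbonyl carbon. Outside the ring, N6 holds a methylene end, C2, by a double bond. The partner `C/[CH:4]=[CH:1]/C` is a small alkene: C4 and C1 each bear one methyl group and one hydrogen.

The whole step as drawn is `O=C1CC[N+:6](=[CH2:2])[N-:3]1.C/[CH:4]=[CH:1]/C>>C[C@H:4]1[CH2:2][N:6]2CCC(=O)[N:3]2[C@@H:1]1C`.

The step drawn here, read from left to right, is a 1,3-dipolar cycloaddition of an azomethine imine to an alkene.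

Two bonds form: C2-C4 and N3-C1. C2-N6 drops to a single bond, and C4-C1 drops to a single bond. The product `C[C@@H]1[C@@H](C)CN2CCC(=O)N12` has two five-membered rings that share the bond between the two nitrogens, and its methyl groups stand on neighbouring ring carbons.

How high is the saddle point on the way there? Does that height stay put when the method changes, or when a surrounding medium enters the calculation? And where does the product end up?

Unless something else is named, an energy here is an electronic energy at ωB97M-V/def2-TZVP on geometries from B3LYP-D3(BJ)/def2-SVP in the gas phase and a barrier is counted from the separated molecules. On that footing, the climb to the saddle point is a barrier of 12.1 kcal/mol above the separated molecules, in electronic energy at ωB97M-V/def2-TZVP//B3LYP-D3(BJ)/def2-SVP in the gas phase.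

Now for the same structures under other methods. With the saddle point and the minima on both sides kept as optimised at B3LYP-D3(BJ)/def2-SVP, the barrier in electronic energy above the separated molecules in the gas phase comes to 6.9 kcal/mol at B3LYP-D3(BJ)/def2-SVP, 6.5 kcal/mol at B3LYP-D3(BJ)/6-31G(d), 5.7 kcal/mol at PBE0-D3(BJ)/def2-SVP, 11.0 kcal/mol at ωB97X-D/6-311+G(d,p) and 12.1 kcal/mol at ωB97M-V/def2-TZVP.

Each of these can be set against the method that produced the geometries. Keeping the functional and changing the basis set, from B3LYP-D3(BJ)/def2-SVP to B3LYP-D3(BJ)/6-31G(d)//B3LYP-D3(BJ)/def2-SVP the barrier, counted from the separated molecules, moves by 0.4 kcal/mol: the two values count as about the same; both barriers are in electronic energy in the gas phase. Changing the functional on the same basis set, from B3LYP-D3(BJ)/def2-SVP to PBE0-D3(BJ)/def2-SVP//B3LYP-D3(BJ)/def2-SVP the barrier, counted from the separated molecules, falls by 1.2 kcal/mol; both barriers are in electronic energy in the gas phase. Changing both, from B3LYP-D3(BJ)/def2-SVP to ωB97X-D/6-311+G(d,p)//B3LYP-D3(BJ)/def2-SVP the barrier, counted from the separated molecules, rises by 4.1 kcal/mol; both barriers are in electronic energy in the gas phase.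

The surrounding medium comes next, with two continuum models for each of two solvents. For the first solvent, going from the gas phase to a conductor-like polarizable continuum model of acetonitrile at B3LYP-D3(BJ)/def2-SVP, in electronic energy, raises the barrier, counted from the separated molecules, by 4.0 kcal/mol. Alongside that, going from the gas phase to the SMD (solvation model based on density) continuum model of acetonitrile at B3LYP-D3(BJ)/def2-SVP, in electronic energy, raises the barrier, counted from the separated molecules, by 3.8 kcal/mol. With the other solvent, going from the gas phase to a conductor-like polarizable continuum model of toluene at B3LYP-D3(BJ)/def2-SVP, in electronic energy, raises the barrier, counted from the separated molecules, by 2.2 kcal/mol. The second model there has it that going from the gas phase to the SMD (solvation model based on density) continuum model of toluene at B3LYP-D3(BJ)/def2-SVP, in electronic energy, raises the barrier, counted from the separated molecules, by 2.2 kcal/mol.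

That leaves the end of the path.

The step shows a reaction energy that comes to -35.2 kcal/mol between the minima at the two ends of the path, in electronic energy at B3LYP-D3(BJ)/def2-SVP in the gas phase.

The step also shows a reaction energy that comes to -39.3 kcal/mol between the minima at the two ends of the path, in electronic energy at ωB97M-V/def2-TZVP//B3LYP-D3(BJ)/def2-SVP in the gas phase.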